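How do I think through this step, `COC[N:8]=[N+:2]=[N-:4].CCS(=O)(=O)[C:1]#[N:3]>>CCS(=O)(=O)[c:1]1[n:8](COC)[n:2][n:4][n:3]1`?

Start with the bonds. N8-C1 forms and N4-N3 forms, and the drawing marks no bond as breaking. The product is drawn with a five-membered ring.

As drawn, from left to right, this step is a 1,3-dipolar cycloaddition of an organic azide to a cyano group.

Partner A is `COC[N:8]=[N+:2]=[N-:4]`, which bears N2, N4 and N8, and partner B is `CCS(=O)(=O)[C:1]#[N:3]`, which bears C1 and N3. In partner A, N2 stands in the middle of the chain of three nitrogens, with N8 and N4 at its ends. Each end meets one atom of the cyano group of partner B: N8 meets C1, and N4 meets N3. N8 carries a methoxymethyl group and C1 carries an ethylsulfonyl group, and both groups stay on the ring.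

That leaves several open questions. How long are the new contacts at the saddle point? Which partner gives electrons? What does it cost to bend each partner into shape? How high is the climb, and where does the step end?

Take the geometry now. The optimised structure has 1.84 Å for N8-C1 and 2.34 Å for N4-N3 at the transition state. The product end of the path has an N8-C1 distance of 1.35 Å at the product end of the path and an N4-N3 distance of 1.35 Å.

How far has each new bond come at that saddle point? Here, bond orders are Wiberg bond orders in the IAO basis and charges are IAO charges, at B3LYP-D3(BJ)/def2-SVP. N8-C1 stands at 35% of its change in bond order at the transition state, and N4-N3 stands at 19% of its change in bond order. On average the two forming bonds stand at 27% of their change in bond order, and the saddle point is early.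

What of N2-N4 and C1-N3, the multiple bonds drawn in the two reactants? The same structure has an N2-N4 bond order of 2.24 at the transition state and a C1-N3 bond order of 2.48.

Is there an intermediate to look for along the way? The path has a single stage.

Now the direction of electron flow. Partner A has given up 0.22 e of charge at the transition state, and partner B has taken up 0.22 e of charge at the transition state. The frontier orbitals speak to the same question: the gap from the HOMO of partner B to the LUMO of partner A at B3LYP-D3(BJ)/def2-SVP, 8.2 eV, is larger than the gap from the HOMO of partner A to the LUMO of partner B at B3LYP-D3(BJ)/def2-SVP, 6.1 eV.

Next come the energies, and unless something else is named, an energy here is an electronic energy with zero-point energy at ωB97M-V/def2-TZVP on geometries from B3LYP-D3(BJ)/def2-SVP in the gas phase and a barrier is counted from the separated molecules. What do bending and the contact between the partners each contribute? The 17.1 kcal/mol of electronic energy to distort partner A, the 8.0 kcal/mol of electronic energy to distort partner B and the electronic interaction energy of -20.1 kcal/mol between them add up to the barrier of 5.0 kcal/mol in electronic energy above the separated molecules at B3LYP-D3(BJ)/def2-SVP in the gas phase.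

How high is the climb on the main energy scale? The calculation gives a barrier of 15.2 kcal/mol at ωB97M-V/def2-TZVP//B3LYP-D3(BJ)/def2-SVP in the gas phase, in electronic energy with zero-point energy, above the separated molecules.

And where does the step end? It ends with a -35.0 kcal/mol reaction energy at ωB97M-V/def2-TZVP//B3LYP-D3(BJ)/def2-SVP in the gas phase, in electronic energy with zero-point energy, between the separate, relaxed molecules of the two sides.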